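How far along its path does the saddle point of this step lie, how does that go with the reaction energy, and where does the step stand among its like?

At the reactant end of the path, every bond is as drawn on the left of `[CH2:3]=[O+:4][O-:6].C[Si](C)(C)O[CH:9]=[CH2:7]>>C[Si](C)(C)O[C@H:9]1[CH2:3][O:4][O:6][CH2:7]1`, and two separate molecules are present. As drawn, from left to right, this step is a 1,3-dipolar cycloaddition of a carbonyl oxide to an alkene.

The carbonyl oxide is a chain of three heavy atoms: C3, O4 and O6. C3 is a methylene end carrying two hydrogens, and a double bond joins it to O4. O4 bears the formal positive charge and is bonded to both C3 and O6. O6 is the terminal oxygen and bears the formal negative charge.

The alkene is a vinyl group on oxygen, with a double bond between C9 and C7. C7 is an unsubstituted methylene end with two hydrogens. C9 carries one hydrogen and the oxygen of a trimethylsilyloxy group, whose silicon holds three methyl groups. This group stands directly on a reacting atom and is the sole substituent on the alkene.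

Now the changes along the path to the product end. Two bonds form. C3-C9 joins the methylene end of the carbonyl oxide to the oxygen-bearing alkene carbon, and O6-C7 joins the terminal oxygen to the methylene end of the alkene. C3-O4 drops to a single bond, and C9-C7 drops to a single bond. As drawn, no bond breaks, and the formal charges on O4 and O6 are gone in the product.

The product is a saturated ring of five atoms: three carbons and two adjacent oxygens. Going round it, the sequence is C9, C3, O4, O6, C7 and back to C9. The trimethylsilyloxy group stays on C9, which now carries that oxygen, one hydrogen, C3 and C7, and is drawn with a stereo mark but is not a stereocentre, since its two ring branches differ only in their labels. The two ring oxygens are flanked by the methylene carbons C3 and C7, and C9 stands between those two carbons.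

The transition state between these two ends has the exo shape.

At B3LYP-D3(BJ)/def2-SVP in the gas phase: electronic energies, counted from the complex of the two partners; a bond's progress is the share made of its change in Wiberg bond order between the path's two ends. 6.3 kcal/mol is the barrier, -53.6 kcal/mol the reaction energy. The saddle point in numbers: C3-C9 2.32 Å (bond order 0.27) and O6-C7 2.28 Å (bond order 0.25). There the two forming bonds have come 26% of their way on the mean; in its class, 66 steps computed alike, the median is 21% and eight of ten lie between 17% and 27%: this step lies at the upper edge of that span, within a point of its end. Of these steps the half with a reaction energy of -52.5 kcal/mol or under has its saddle points at a median of 20%, the other half at 25%: in this class the bonds have come less far at the saddle points of the more downhill steps; this step is of the more downhill half. Three classes, computed alike and ordered by their median reaction energies, each with that median and, behind it, the median of how far the bonds have come at its saddle points: this step's class, 66 steps: -52.5 kcal/mol, 21%; a [4+2] cycloaddition of an alpha-oxoketene with a carbonyl compound to a 1,3-dioxin-4-one, 136 steps: -22.6 kcal/mol, 24%; a [2+2] cycloreversion of a cyclobutanone to a ketene and an alkene, 35 steps: +22.7 kcal/mol, 52%. In this step's class the bonds have come within 6 points of the class's median in eight of ten or more of the steps: so much to allow for on a next step of the class; less far the more downhill that next step is.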